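`C1CC1[C:8]#[N+:6][O-:4].COC[C:2]#[CH:5]`

A cyclopropyl ring sits on C8 of the nitrile oxide `C1CC1[C:8]#[N+:6][O-:4]`, and C8 is bonded to N6, which carries O4. A methoxymethyl group sits on C2 of the terminal alkyne `COC[C:2]#[CH:5]`, and C5, the other alkyne carbon, carries one hydrogen. The product on the other side is the isoxazole `COC[c:2]1[o:4][n:6][c:8](C2CC2)[cH:5]1`. As drawn, from left to right, this step is a 1,3-dipolar cycloaddition of a nitrile oxide to an alkyne. In the nitrile oxide, C8 is triple-bonded to N6, N6 bears a formal plus charge, and O4, singly bonded to N6, bears a formal minus charge. The alkyne is neutral, with C2 and C5 joined by a triple bond, and its side chain links C2 through a methylene carbon to the ether oxygen and a methyl group. Two bonds form: C8-C5 joins the nitrile oxide carbon to the terminal alkyne carbon, and O4-C2 joins the oxygen to the substituted alkyne carbon. No bond is gone outright. The five ring atoms of the product are O4, N6, C8, C5 and C2, and its drawing has no formal charges. Written with alternating bonds, that ring has C8-N6 as a double bond in place of the triple one, and C5-C2 as a double bond in place of the triple one. The cyclopropyl ring stands on C8 beside N6, the methoxymethyl group on C2 beside O4, and C5, between C8 and C2, is the one ring carbon with a hydrogen. Electronic energies in the gas phase are used throughout; both levels are run on one set of geometries, from B3LYP-D3(BJ)/def2-SVP; each reaction energy is taken between the separate, relaxed molecules of the two sides. The reaction energy of this step is -83.5 kcal/mol at B3LYP-D3(BJ)/def2-SVP, -86.1 kcal/mol at ωB97M-V/def2-TZVP: the reaction energy shifts by -2.6 kcal/mol. Among the 231 steps counted for this class, the shift has a median of -3.5 kcal/mol, eight of ten from -4.5 kcal/mol to -2.6 kcal/mol; among those counted, this step lies at the upper end of that span. As to a further step of the class, take 3.5 kcal/mol off its reaction energy at B3LYP-D3(BJ)/def2-SVP to estimate the one at ωB97M-V/def2-TZVP; the margin is 1.0 kcal/mol (how far the span above reaches from its median); the margin is on the shift between the two levels alone, not on how accurate either level is. For this step the rule yields -83.5 kcal/mol less 3.5 kcal/mol, that is -87.0 kcal/mol, where ωB97M-V/def2-TZVP gives -86.1 kcal/mol, a gap of 0.9 kcal/mol, inside the margin.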